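`Br/[CH:7]=[CH:9]/[CH:6]=[CH2:3].CC/[CH:8]=[CH:2]/C=O`

At the saddle point the reacting atoms C3, C6, C9, C7, C8 and C2 form a ring of six atoms, in the exo arrangement, with the diene s-cis. The diene is `Br/[CH:7]=[CH:9]/[CH:6]=[CH2:3]`: a chain of four carbon atoms that bears bromine on C7 and ends in the methylene carbon C3. Its partner is `CC/[CH:8]=[CH:2]/C=O`, whose double bond joins C8, which carries the ethyl group, to C2, which carries the aldehyde group. The whole step reads `Br/[CH:7]=[CH:9]/[CH:6]=[CH2:3].CC/[CH:8]=[CH:2]/C=O>>CC[C@H:8]1[C@@H:7](Br)[CH:9]=[CH:6][CH2:3][C@@H:2]1C=O`.

The drawn structures show what has to happen. C3-C2 forms and C7-C8 forms, so a cyclohexene closes. C3-C6 drops to a single bond, C9-C7 drops to a single bond, and C2-C8 drops to a single bond. C6-C9 rises to a double bond. In the product `CC[C@H:8]1[C@@H:7](Br)[CH:9]=[CH:6][CH2:3][C@@H:2]1C=O` the bromine, the ethyl group and the aldehyde group stand on three neighbouring ring carbons, C7, C8 and C2.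

The saddle point and the minima on both sides of it were optimised at B3LYP-D3(BJ)/def2-SVP in the gas phase; every other level enters as a single point on those geometries. How high is the barrier at the level of the geometries, and what does the step give back? A convention comes before any energy: unless something else is named, an energy here is an electronic energy at B3LYP-D3(BJ)/def2-SVP in the gas phase, and a barrier is counted from the separated molecules. The optimised structures give a 12.1 kcal/mol barrier in electronic energy above the separated molecules at B3LYP-D3(BJ)/def2-SVP in the gas phase. Across the step the calculation finds a reaction energy in electronic energy between the separate, relaxed molecules of the two sides at B3LYP-D3(BJ)/def2-SVP in the gas phase that comes to -43.4 kcal/mol.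

What remains of the barrier when the dispersion term is left out? On the same geometries the answer is a 24.2 kcal/mol barrier in electronic energy above the separated molecules at B3LYP/def2-SVP//B3LYP-D3(BJ)/def2-SVP in the gas phase. Said from the other side, at B3LYP-D3(BJ)/def2-SVP, in electronic energy, the D3(BJ) dispersion term lowers the barrier, counted from the separated molecules, by 12.1 kcal/mol. For the two sides of the step there follows a reaction energy in electronic energy between the separate, relaxed molecules of the two sides at B3LYP/def2-SVP//B3LYP-D3(BJ)/def2-SVP in the gas phase that comes to -32.0 kcal/mol.

What do the other levels make of the same saddle point? The next level in the series returns a 14.2 kcal/mol barrier in electronic energy above the separated molecules at M06-2X/6-31G(d)//B3LYP-D3(BJ)/def2-SVP in the gas phase. As a shift, going from B3LYP-D3(BJ)/def2-SVP to M06-2X/6-31G(d)//B3LYP-D3(BJ)/def2-SVP, in electronic energy in the gas phase, raises the barrier, counted from the separated molecules, by 2.1 kcal/mol. For the step as a whole there is a reaction energy in electronic energy between the separate, relaxed molecules of the two sides at M06-2X/6-31G(d)//B3LYP-D3(BJ)/def2-SVP in the gas phase that comes to -49.1 kcal/mol.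

With the basis set exchanged, the computed value is an 18.3 kcal/mol barrier in electronic energy above the separated molecules at M06-2X/def2-TZVP//B3LYP-D3(BJ)/def2-SVP in the gas phase. Here going from B3LYP-D3(BJ)/def2-SVP to M06-2X/def2-TZVP//B3LYP-D3(BJ)/def2-SVP, in electronic energy in the gas phase, raises the barrier, counted from the separated molecules, by 6.2 kcal/mol. Beside it stands a reaction energy in electronic energy between the separate, relaxed molecules of the two sides at M06-2X/def2-TZVP//B3LYP-D3(BJ)/def2-SVP in the gas phase that comes to -42.3 kcal/mol.

One level is left, and on those geometries it has an 18.7 kcal/mol barrier in electronic energy above the separated molecules at ωB97M-V/def2-TZVP//B3LYP-D3(BJ)/def2-SVP in the gas phase. Its companion number is a reaction energy in electronic energy between the separate, relaxed molecules of the two sides at ωB97M-V/def2-TZVP//B3LYP-D3(BJ)/def2-SVP in the gas phase that comes to -44.5 kcal/mol. Against the level of the geometries, going from B3LYP-D3(BJ)/def2-SVP to ωB97M-V/def2-TZVP//B3LYP-D3(BJ)/def2-SVP, in electronic energy in the gas phase, raises the barrier, counted from the separated molecules, by 6.6 kcal/mol.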